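`[BH3-:6][NH3+:4].COC(=O)C[N:5]=[C:9](C)C>>[BH2:6][NH2:4].COC(=O)C[NH:5][CH:9](C)C`

`[BH3-:6][NH3+:4].C[C:9](C)=[N:5]c1ccco1>>[BH2:6][NH2:4].C[CH:9](C)[NH:5]c1ccco1`

One class holds both reactions shown: taken from left to right as drawn, either one is a transfer of two hydrogens from an amine borane to an imine.

One thing separates the two imines: the group on N5, a (methoxycarbonyl)methyl chain in the (methoxycarbonyl)methyl member and a 2-furyl ring in the 2-furyl member. The left-hand side of each reaction holds two molecules. One is the amine borane, with B6 bonded to N4, three hydrogens on each of these atoms, a formal minus charge on B6 and a formal plus charge on N4. The other is the imine, with a C9-N5 double bond and two methyl groups on C9. The right-hand side also holds two molecules: the boron-nitrogen partner, with two hydrogens each on B6 and N4 and no formal charges, and the saturated amine. The new bonds are H4-N5 and H6-C9. Gone are H4-N4 and B6-H6. C9-N5 drops to a single bond. The changed group is bonded directly to N5 on both sides, on an atom whose bonds change. In the (methoxycarbonyl)methyl member a methylene carbon links N5 to the ester group, which stands further off. In the 2-furyl member the link to N5 is a carbon of the five-membered ring, next to the ring oxygen.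

Only the medium changes; the reaction energies stay electronic and at B3LYP-D3(BJ)/def2-SVP; a reaction energy is, for both members, the difference between the separate, relaxed molecules of the two sides, left-hand side subtracted from right-hand side; in the solvent model no structure is relaxed again: reactants and products stand as optimised in the gas phase; reaction energies are ranked with their signs, the more negative being the lower, and not ranked at 1.0 kcal/mol or less apart. For the reaction energy in the gas phase the calculation returns -27.9 kcal/mol for the (methoxycarbonyl)methyl member and -25.4 kcal/mol for the 2-furyl member; the difference comes to 2.5 kcal/mol, and the lower value belongs to the (methoxycarbonyl)methyl member. In a conductor-like polarizable continuum model of acetonitrile, -16.1 kcal/mol is computed as the reaction energy of the (methoxycarbonyl)methyl member, -14.9 kcal/mol as that of the 2-furyl member; the two differ by 1.2 kcal/mol, with the (methoxycarbonyl)methyl member the lower. On paper, the 2-furyl member's reaction forwards and the (methoxycarbonyl)methyl member's backwards add up to an exchange, whose energy is the 2-furyl member's reaction energy less the (methoxycarbonyl)methyl member's. On going from the gas phase to the conductor-like model of acetonitrile the reaction energy of the (methoxycarbonyl)methyl member shifts by +11.8 kcal/mol, the one of the 2-furyl member by +10.5 kcal/mol; the difference was +2.5 kcal/mol and becomes +1.2 kcal/mol: a change of 1.3 kcal/mol. For 151 pairs from 125 reactions of the class, this change of medium shifts a reaction energy by 10.8 kcal/mol and the difference within a pair by 0.5 kcal/mol, median sizes; in eight pairs out of ten the difference changes by at most 1.1 kcal/mol; a lower member is named in the gas phase in 95 pairs; in the conductor-like model of acetonitrile that member stays lower in 91, gives way in none, and the call is too close in 4; this pair was itself counted. In the case of one more pair from this class, take the difference in the conductor-like model of acetonitrile to be its value in the gas phase: within 1.1 kcal/mol of that value eight times out of ten; the ranking is kept in 91 of 95 ranked pairs; for a single reaction energy the median shift is 10.8 kcal/mol, two times the difference's 0.5 kcal/mol or more; the accuracy of the continuum model is not what these counts test. Held against that rule, this pair's difference changes by 1.3 kcal/mol, outside the rule's 1.1 kcal/mol; the ranking is the same both times: the (methoxycarbonyl)methyl member lies lower in the gas phase and in the conductor-like model of acetonitrile.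

How often such an estimate holds was counted on some computed cases of the class; for further cases it may hold less often.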